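The groups next to the reacting atoms can be read off the drawing, `CCC(=O)[N-:5][N+:6](C)=[CH2:8].CO[CH:4]=[CH2:1]>>CCC(=O)[N:5]1[N:6](C)[CH2:8][C@@H:4](OC)[CH2:1]1`. As drawn, from left to right, this step is a 1,3-dipolar cycloaddition of an azomethine imine to an alkene. In the azomethine imine `[CH2:8]=[N+:6](C)[N-:5]C(=O)CC`, a propanoyl group sits on N5, which carries the formal negative charge. N5 is bonded to N6, which carries the formal positive charge, a methyl group and a double bond to the methylene carbon C8. The alkene `[CH2:1]=[CH:4]OC` has a methoxy group on C4 and ends in the methylene carbon C1. Two bonds form: C8-C4 joins the methylene carbon of the azomethine imine to the methoxy-bearing alkene carbon, and N5-C1 joins the acylated nitrogen to the alkene's methylene carbon. C8-N6 drops to a single bond, and C4-C1 drops to a single bond. The product `CCC(=O)[N:5]1[CH2:1][C@H:4](OC)[CH2:8][N:6]1C` has a new, neutral five-membered ring, and in it C4 is a stereocentre bearing the methoxy group and one hydrogen. Both barriers are electronic energies in the gas phase, counted from the separated molecules, on geometries from B3LYP-D3(BJ)/def2-SVP. The transition state computed for this step is the exo one; the endo one lies lower in energy. This step's barrier is 18.9 kcal/mol at M06-2X/def2-TZVP and 18.7 kcal/mol at ωB97M-V/def2-TZVP: it moves by -0.2 kcal/mol. In its class the 339 steps computed alike have a median move of -0.7 kcal/mol; between -1.2 kcal/mol and -0.1 kcal/mol fall eight of ten moves: this step lies inside that span. What carries over to a next step computed alike is the barrier at M06-2X/def2-TZVP plus the class's median, with an allowance of 0.6 kcal/mol, as an estimate of the barrier at ωB97M-V/def2-TZVP: the sum lay that near in eight of ten or more of the steps counted. Before anything is added, this step's two barriers stand 0.2 kcal/mol apart; the sum with the median, 18.2 kcal/mol, is 0.5 kcal/mol off, within the allowance; here the barrier at M06-2X/def2-TZVP taken as it is lies nearer than the sum. This step is itself among the 339 steps counted.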